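`[H]/N=[C:3](/C)[C:5](=[C:1](N)N)[NH2:9]`

In the reactant the carbon-carbon double bond C5-C1 carries three amino groups, two on C1 and one on C5 through N9, and C5 also bears C3, a carbon with a methyl group and an imine nitrogen that holds one hydrogen: `[H]/N=[C:3](/C)[C:5](=[C:1](N)N)[NH2:9]>>[H]/N=[C:3](/C)[C:1](N)(N)[C-:5]=[NH2+:9]`. What is called its class here: steps of two public data sets, computed anew, whose bonds form, break and change in order between the same elements and in the same pattern as this one's.

Neither structure as drawn holds a ring, and each side is neutral overall. Each is an open chain of four carbons, with the methyl carbon at one end. In the reactant C3 is bonded to C5, and C1 lies two bonds from C3 through C5. Four bonds change between the labelled atoms. The C5-C3 bond breaks and the C1-C3 bond forms in the same step, which carries C3 from one carbon of the double bond to the other. C3 travels with its methyl group and its imine nitrogen, and the carbon-nitrogen double bond at C3 is drawn on both sides. The C5-C1 bond drops to a single bond, and the C5-N9 bond rises to a double bond. At the saddle point the three carbons C1, C3 and C5 form a ring, and C5-N9 lies outside it. No hydrogen changes place in the drawn structures: N9 holds two hydrogens on each side. What is new in the product is C1 as a saturated carbon bearing two amino groups, C3 and C5, and a pair of formal charges on the new double bond, negative on C5 and positive on N9.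

Gas phase, electronic energies, barriers from the minimum at the reactant end of the path; the geometries come from B3LYP-D3(BJ)/def2-SVP. At B3LYP/def2-SVP this step's barrier is 64.7 kcal/mol, at B3LYP-D3(BJ)/def2-SVP 64.2 kcal/mol: a move by -0.5 kcal/mol. Its class, 116 steps computed alike, has a median of -0.1 kcal/mol for that change, with eight of ten from -0.6 kcal/mol to +0.3 kcal/mol: this step lies inside that span. Between B3LYP/def2-SVP and B3LYP-D3(BJ)/def2-SVP the class's median move is small, -0.1 kcal/mol: on a next step of this class computed alike it is the allowance that counts: 0.5 kcal/mol around the barrier at B3LYP/def2-SVP with the median added, as in eight of ten or more of these steps. On this step itself 64.7 kcal/mol with the median added gives 64.6 kcal/mol, 0.4 kcal/mol from the 64.2 kcal/mol at B3LYP-D3(BJ)/def2-SVP: within that allowance; with nothing added the two barriers lie 0.5 kcal/mol apart; this step is itself among the 116 steps counted.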